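What the forecaster had in front of it was a drawing: the structures of the two sides, the bonds that change, the level and the medium. It had no energy, distance or charge from the calculation. The step, with its reacting atoms labelled, is `N#Cc1cccc(/[CH:5]=[CH:4]/[CH2:7][B:3]2OCCO2)c1>>N#Cc1cccc([C@@H:5]([CH:4]=[CH2:7])[B:3]2OCCO2)c1`. The step drawn here, read from left to right, is a 1,3-borotropic shift of an allylboron compound.

The left side holds a five-membered ring made of one boron, two oxygen and two carbon atoms. B3 of that ring is bonded to the methylene carbon C7. C7 is joined to C4, and C4 is joined by a double bond to C5, which bears a benzene ring with a cyano group in the meta position. On the right side B3 is bonded to C5, and C4 and C7 share the terminal double bond. So B3-C5 forms and B3-C7 breaks, while C7-C4 rises to a double bond and C4-C5 drops to a single bond.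

The forecaster reasoned that B3 would pass from C7 to C5 through a compact cyclic arrangement, bridging the two carbon atoms and using its empty p orbital on the alkene. It argued that the lone pairs of the two ring oxygen atoms would donate into that orbital. The forecaster concluded that this donation should stabilise the reactant and should be largely given up at the bridged transition state. Boron with two such oxygen neighbours would therefore migrate reluctantly, and the barrier was expected to reflect that lost donation. The forecaster expected B3-C5 and B3-C7 to be stretched as suits a bridging boron, with B3-C5 the shorter. The forecaster judged that the transition state would be central.

Energies are the opening question for the calculation. The level is ωB97M-V/def2-TZVP//B3LYP-D3(BJ)/def2-SVP in the gas phase and the energies are given in electronic energy, unless something else is named; a barrier is counted from the reactant at its lowest located minimum. For the two ends of the step the calculation assigns a 4.2 kcal/mol reaction energy in electronic energy between the separate, relaxed molecules of the two sides at ωB97M-V/def2-TZVP//B3LYP-D3(BJ)/def2-SVP in the gas phase. Between those ends stands the saddle point, with a barrier of 40.4 kcal/mol in electronic energy above the reactant at its lowest located minimum at ωB97M-V/def2-TZVP//B3LYP-D3(BJ)/def2-SVP in the gas phase. The blind forecast of 36.0 kcal/mol for the barrier in electronic energy above the reactant at its lowest located minimum at ωB97M-V/def2-TZVP//B3LYP-D3(BJ)/def2-SVP in the gas phase came out 4.4 kcal/mol too low.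

Distances come next. The path closes with B3-C5 at 1.58 Å at the product end of the path, and the optimised saddle point has B3-C5 at 1.84 Å at the transition state. The forecast of 2.05 Å for B3-C5 came out 0.21 Å too long. For the bond that breaks, the path opens with B3-C7 at 1.58 Å at the reactant end of the path, and the saddle point has B3-C7 at 1.92 Å at the transition state. The forecast of 2.20 Å for B3-C7 came out 0.28 Å too long. B3-C5 at the transition state, 1.84 Å, is shorter than B3-C7, 1.92 Å.

The remaining quantities describe the bonding along the path. The charges are IAO charges and the bond orders are of Wiberg's kind, in the IAO basis, at B3LYP-D3(BJ)/def2-SVP. The two bonds to boron show a bond order of 0.49 for B3-C5 at the transition state and a bond order of 0.43 for B3-C7. The carbon chain shows a bond order of 1.33 for C7-C4 and a bond order of 1.19 for C4-C5. Boron carries 0.50 e on B3 at the reactant end of the path and 0.50 e on B3 at the transition state. The methylene carbon carries -0.40 e on C7 at the reactant end of the path and -0.34 e on C7 at the transition state. The carbon bearing the aryl ring carries -0.16 e on C5 at the reactant end of the path and -0.22 e on C5 at the transition state.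

The remaining question is the look of the transition state. The path has a single stage. B3-C5 has covered 52% of the way to its product bond order at the transition state, and B3-C7 has covered 55% of the way to its product bond order. The two forming and breaking bonds have made 54% of their change in bond order on average, and the saddle point has a synchronicity of 0.96 at the transition state. The blind forecast that the transition state would be central holds: the saddle point is central.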